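`CC(C)/[CH:9]=[S+:8]/[O-:5].C[C:2]#[C:3]c1ccccn1`

Question: along the path from the sulfine and the alkyne to the ring product, where does the transition state lie, how high is the barrier, and at what points do the two new bonds reach the midpoint of their change?

The bonds change in a ring of five atoms: C9, S8 and O5 of the sulfine, C2 and C3 of the alkyne. Those atoms carry their labels in the reaction as drawn: `CC(C)/[CH:9]=[S+:8]/[O-:5].C[C:2]#[C:3]c1ccccn1>>CC(C)[C@@H:9]1[S:8][O:5][C:3](c2ccccn2)=[C:2]1C`.

As drawn, from left to right, this step is a 1,3-dipolar cycloaddition of a sulfine (a thiocarbonyl oxide) to an alkyne.

In `CC(C)/[CH:9]=[S+:8]/[O-:5]`, C9 carries an isopropyl group and one hydrogen and stands doubly bonded to S8. S8 bears the formal positive charge, and O5, singly bonded to S8, bears the formal negative charge. In `C[C:2]#[C:3]c1ccccn1`, a triple bond joins C2 and C3. C2 carries a methyl group, and C3 carries a pyridine ring, attached through the ring carbon next to the nitrogen. The product `CC(C)[C@@H:9]1[S:8][O:5][C:3](c2ccccn2)=[C:2]1C` is drawn with no formal charges. Its five-membered ring runs from C9 through S8, O5 and C3 to C2 and back to C9, and C9 is a stereocentre there.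

Two new bonds form, C9-C2 and O5-C3: the carbon bearing the isopropyl group meets the carbon bearing the methyl group, and the oxygen meets the carbon bearing the pyridine ring. C9-S8 drops to a single bond. C2-C3 drops to a double bond.

This leaves the questions for the path. Where in the stretch of bond changes does the transition state lie? How high is it? Does the path run in one stage or in several? And at which points do C9-C2 and O5-C3 reach the midpoint of their change?

For the bonds, by bond order is meant the Wiberg bond order in the IAO basis. For the energies, the level is B3LYP-D3(BJ)/def2-SVP in the gas phase and the energies are given in electronic energy, unless something else is named; a barrier is counted from the complex of the two partners.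

What there is to look at in the molecule is the pair of contacts across the ring, C9 to C2 and O5 to C3, where the new bonds form. At 27% of the stretch of the path in which the bonds change the electronic energy at B3LYP-D3(BJ)/def2-SVP in the gas phase is 18.4 kcal/mol above the complex of the two partners, with C9-C2 at 2.44 Å (bond order 0.17), O5-C3 at 2.36 Å (0.15).

The summit of the path is the next place to look. The transition state comes at 40% of the stretch of the path in which the bonds change, and judged by how far the bond changes have come, the transition state is early. The climb to that saddle point comes out as a barrier in electronic energy above the complex of the two partners at B3LYP-D3(BJ)/def2-SVP in the gas phase that comes to 19.9 kcal/mol. Beside it stands a barrier in electronic energy above the complex of the two partners at ωB97M-V/def2-TZVP//B3LYP-D3(BJ)/def2-SVP in the gas phase that comes to 27.3 kcal/mol.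

How many stages are there? The path has a single stage.

Now the midpoints of the two new bonds. C9-C2 reaches half of its change at 51% of the stretch of the path in which the bonds change, and O5-C3 reaches half of its change at 59% of that stretch.

The same two contacts across the ring deserve one further look beyond the transition state. At 75% of the stretch of the path in which the bonds change the electronic energy at B3LYP-D3(BJ)/def2-SVP in the gas phase is 4.3 kcal/mol below the complex of the two partners, with C9-C2 at 1.80 Å (bond order 0.85), O5-C3 at 1.80 Å (0.74).

At 75% of that stretch the path is not yet at its end: the energy there lies 54.0 kcal/mol above the minimum at the product end of the path. The step comes with a -58.3 kcal/mol reaction energy in electronic energy between the minima at the two ends of the path at B3LYP-D3(BJ)/def2-SVP in the gas phase. Oxidised sulfur needs a larger basis than def2-SVP. On the same geometries the more reliable ωB97M-V/def2-TZVP gives this step a reaction energy of -48.6 kcal/mol.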